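Begin with the forecaster's first look at the page. It showed this pair: `FC(F)(F)c1cccc(/[CH:1]=[CH:4]/[O:6][CH2:5][CH:8]=[CH2:2])c1>>FC(F)(F)c1cccc([C@H:1]([CH2:2][CH:8]=[CH2:5])[CH:4]=[O:6])c1`. The step drawn here, read from left to right, is a Claisen-type [3,3]-sigmatropic rearrangement of an allyl vinyl or allyl aryl ether, sulfide or amine.

What can you read off the drawing? C1 carries the aryl ring with its trifluoromethyl group, C4 carries the oxygen O6, and O6 is joined to the allyl chain through C5. C1-C2 forms and O6-C5 breaks. C1-C4 drops to a single bond, C4-O6 rises to a double bond, C5-C8 rises to a double bond and C8-C2 drops to a single bond.

The forecaster thought at once of a single concerted shift around a ring. What might the substituent do to that shift? The forecaster reasoned that the aryl ring should stabilise the C1 end through conjugation. It expected the trifluoromethyl group to temper that donation. On balance the aryl ring should bring the barrier down somewhat, and the estimate was built on that.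

What about the two bonds that change? The forecaster expected the breaking carbon-oxygen bond to be stretched a long way. It expected the forming carbon-carbon bond to stay well beyond a normal single bond. The aryl group should slightly lengthen the forming bond and shorten the breaking one, since a stabilised end would need no tight bonding. And the look of the saddle point as a whole? The forecaster judged that it would be central.

Now leave the forecast and turn to the calculation. What follows is electronic energy at ωB97M-V/def2-TZVP on geometries from B3LYP-D3(BJ)/def2-SVP in the gas phase wherever nothing else is named, with each barrier counted from the reactant at its lowest located minimum. How far apart do the two sides lie? The calculation gives a -15.8 kcal/mol reaction energy in electronic energy between the separate, relaxed molecules of the two sides at ωB97M-V/def2-TZVP//B3LYP-D3(BJ)/def2-SVP in the gas phase. And the climb between them? The path has to cross a 31.6 kcal/mol barrier in electronic energy above the reactant at its lowest located minimum at ωB97M-V/def2-TZVP//B3LYP-D3(BJ)/def2-SVP in the gas phase. The blind forecast of 29.0 kcal/mol for the barrier in electronic energy above the reactant at its lowest located minimum at ωB97M-V/def2-TZVP//B3LYP-D3(BJ)/def2-SVP in the gas phase lies 2.6 kcal/mol under the calculated value.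

Go to the top of that climb and look at the forming bond. The optimised structure has a C1-C2 distance of 2.39 Å at the transition state, set beside a C1-C2 distance of 1.54 Å at the product end of the path. The blind forecast of 2.25 Å for C1-C2 at the transition state is 0.14 Å shorter than the calculated value and counts as a hit.

What of the bond that breaks? The path starts from an O6-C5 distance of 1.43 Å at the reactant end of the path and arrives at an O6-C5 distance of 1.96 Å at the transition state. The forecast of 1.92 Å for O6-C5 is 0.04 Å shorter than the calculated value and counts as a hit.

Which motion carries the molecule across the top? The saddle point has a single imaginary frequency of 393i cm-1. C1-C2 makes up 40% of the stretching of the two forming and breaking bonds in the imaginary mode, and O6-C5 makes up 60% of the stretching of the two forming and breaking bonds in the imaginary mode.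

Lengths are one measure, and you can also count electrons between atoms. By bond order is meant the Wiberg bond order in the IAO basis, by charge the IAO charge, at B3LYP-D3(BJ)/def2-SVP. The saddle point holds C1-C2 with a bond order of 0.28 at the transition state and O6-C5 with a bond order of 0.40. Around the ring you find C4-O6 with a bond order of 1.43 and C1-C4 with a bond order of 1.43. On the allyl side stand C5-C8 with a bond order of 1.39 and C8-C2 with a bond order of 1.55.

Where does the charge sit? The oxygen has -0.32 e on O6 at the reactant end of the path, then -0.41 e on O6 at the transition state. The carbon it is parting from has -0.04 e on C5 at the reactant end of the path, then -0.13 e on C5 at the transition state.

How far has each bond come? C1-C2 has made 28% of its change in bond order, while O6-C5 has made 57% of its change in bond order. O6-C5 is further along than C1-C2 at the transition state, and the computed structure has a synchronicity of 0.66 at the transition state. The path has a single stage. On average the two forming and breaking bonds stand at 43% of their change in bond order at the transition state. The blind forecast that the transition state would be central holds: the saddle point is central.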